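The reaction as drawn is `CC[c:2]1[n:7][n:5][cH:8][n:3][n:6]1.CO[C:11]#[CH:10]>>CC[C@:2]12[N:7]=[N:5][C@H:8]([N:3]=[N:6]1)[CH:10]=[C:11]2OC`. The step drawn here, read from left to right, is a Diels-Alder reaction of an azine with an alkyne. The azine `CC[c:2]1[n:7][n:5][cH:8][n:3][n:6]1` is a six-membered ring of four nitrogens and two carbons: C2 carries an ethyl group and C8 a hydrogen, and these two carbons stand opposite each other, with N7 and N5 on one side of the ring and N6 and N3 on the other. The alkyne `[CH:10]#[C:11]OC` has a methoxy group on C11 and a hydrogen on C10. Two bonds form: C2-C11 joins the ethyl-bearing carbon to the methoxy-bearing carbon, and C8-C10 joins the two carbons that carry hydrogen. In the azine ring, C2-N6, C2-N7, N3-C8 and N5-C8 each drop to a single bond, while N6-N3 and N7-N5 each rise to a double bond. C11-C10, triple in the alkyne, is a double bond in the product. That product is a bicycle with C2 and C8 as bridgeheads, linked by three two-atom bridges, two of nitrogen and one of carbon, and C2 and C8 now each bear four single bonds. B3LYP-D3(BJ)/def2-SVP, gas phase, for energies, geometries and harmonic frequencies alike; in this class two molecules meet at the saddle point, and both barriers count from the separated molecules. A barrier with zero-point energy is the electronic barrier plus the change in the energy that vibrations retain at absolute zero. With zero-point energy the barrier of this step reads 13.9 kcal/mol, in electronic energy 12.9 kcal/mol: they differ by the correction, +1.0 kcal/mol. A median correction of +1.1 kcal/mol comes from 182 counted steps of the class; the range +0.8 kcal/mol to +1.5 kcal/mol covers four of five; the step told here lies inside that range. An estimate for a further step of the class: its electronic barrier and 1.1 kcal/mol on top, give or take 0.4 kcal/mol; at least four counted steps in five bear that out. The rule's answer for this step is 14.0 kcal/mol, the calculated barrier 13.9 kcal/mol; they part by 0.1 kcal/mol: inside the margin.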